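I start with the ring of atoms in which the bonds change, and I write the step down so that I can read it: `CC[N+:6](=[CH2:1])[O-:2].CC(C)/[CH:9]=[CH:7]\C>>CC[N:6]1[CH2:1][C@@H:7](C)[C@@H:9](C(C)C)[O:2]1`. At the transition state the reacting atoms form a ring of five: C1, N6, O2, C9 and C7. The step drawn here, read from left to right, is a 1,3-dipolar cycloaddition of a nitrone to an alkene.

Now the atoms. C1 is the methylene end of the nitrone. N6 carries the ethyl group and the formal positive charge. O2 carries the formal negative charge. On the alkene, C7 bears a methyl group and C9 an isopropyl group. Two bonds form: C1-C7 is a new bond, and O2-C9 is a new bond. C1-N6 drops to a single bond. C7-C9 drops to a single bond too. This transition state is exo, with the methyl group as the reference.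

I fix the structures next. The saddle point and the minima on both sides were optimised at B3LYP-D3(BJ)/def2-SVP. Every other level is a single point on those structures. What barrier does each level give? What reaction energy? How far does each barrier stand from the value at the geometry's own level?

I need a convention before any energy: the level is B3LYP-D3(BJ)/def2-SVP in the gas phase, the energies are given in electronic energy and a barrier is counted from the separated molecules, unless something else is named.

I begin at the geometry's own level, with a 7.2 kcal/mol barrier at B3LYP-D3(BJ)/def2-SVP in the gas phase, in electronic energy, above the separated molecules. Changing the basis set brings a 7.3 kcal/mol barrier at B3LYP-D3(BJ)/6-31G(d)//B3LYP-D3(BJ)/def2-SVP in the gas phase, in electronic energy, above the separated molecules. Another basis set brings a 12.6 kcal/mol barrier at B3LYP-D3(BJ)/def2-TZVP//B3LYP-D3(BJ)/def2-SVP in the gas phase, in electronic energy, above the separated molecules. I move to a second functional, on the basis set I started from, and find a 9.8 kcal/mol barrier at ωB97X-D/def2-SVP//B3LYP-D3(BJ)/def2-SVP in the gas phase, in electronic energy, above the separated molecules. The remaining level comes out with a 12.5 kcal/mol barrier at ωB97M-V/def2-TZVP//B3LYP-D3(BJ)/def2-SVP in the gas phase, in electronic energy, above the separated molecules.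

Now the product side, in the same order of levels. I begin with a -31.7 kcal/mol reaction energy at B3LYP-D3(BJ)/def2-SVP in the gas phase, in electronic energy, between the separate, relaxed molecules of the two sides. Next stands a -33.1 kcal/mol reaction energy at B3LYP-D3(BJ)/6-31G(d)//B3LYP-D3(BJ)/def2-SVP in the gas phase, in electronic energy, between the separate, relaxed molecules of the two sides. Then comes a -24.1 kcal/mol reaction energy at B3LYP-D3(BJ)/def2-TZVP//B3LYP-D3(BJ)/def2-SVP in the gas phase, in electronic energy, between the separate, relaxed molecules of the two sides. The second functional gives a -38.4 kcal/mol reaction energy at ωB97X-D/def2-SVP//B3LYP-D3(BJ)/def2-SVP in the gas phase, in electronic energy, between the separate, relaxed molecules of the two sides. The remaining level gives a -35.6 kcal/mol reaction energy at ωB97M-V/def2-TZVP//B3LYP-D3(BJ)/def2-SVP in the gas phase, in electronic energy, between the separate, relaxed molecules of the two sides.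

Back to the barrier, and to the shifts, each taken against the geometry's own level. I take the two basis-set changes now. Going from B3LYP-D3(BJ)/def2-SVP to B3LYP-D3(BJ)/6-31G(d)//B3LYP-D3(BJ)/def2-SVP, in electronic energy in the gas phase, moves the barrier, counted from the separated molecules, by 0.1 kcal/mol: the two values count as about the same. Going from B3LYP-D3(BJ)/def2-SVP to B3LYP-D3(BJ)/def2-TZVP//B3LYP-D3(BJ)/def2-SVP, in electronic energy in the gas phase, raises the barrier, counted from the separated molecules, by 5.4 kcal/mol. I turn to the second functional. Going from B3LYP-D3(BJ)/def2-SVP to ωB97X-D/def2-SVP//B3LYP-D3(BJ)/def2-SVP, in electronic energy in the gas phase, raises the barrier, counted from the separated molecules, by 2.6 kcal/mol. One level remains. Going from B3LYP-D3(BJ)/def2-SVP to ωB97M-V/def2-TZVP//B3LYP-D3(BJ)/def2-SVP, in electronic energy in the gas phase, raises the barrier, counted from the separated molecules, by 5.3 kcal/mol.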